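Step notes, read off the drawing first: `Cc1cc(Cl)c(-c2cn(C)cn2)[c:3]c1N(C[CH:2]=[CH2:7])C(=O)c1ccc(OCc2ccccn2)cc1>>Cc1cc(Cl)c(-c2cn(C)cn2)[c:3]2c1N(C(=O)c1ccc(OCc3ccccn3)cc1)C[C@H:2]2[CH2:7]`. C3 is the aryl carbon with the open valence. One ring neighbour of C3 carries the methylimidazole ring, and the other carries the amide nitrogen, with a methyl group on the next ring carbon beyond that. The same nitrogen holds a benzoyl group with a pyridylmethoxy substituent, and it holds the allyl group, whose inner alkene carbon is C2 and whose terminal methylene is C7. What happens here is an attack of an aryl radical on an allyl group that makes a five-membered ring. The new ring as drawn in the product runs through C3, its nitrogen-bearing neighbour, the nitrogen, the allyl methylene and C2. One bond forms, C2-C3, and C7-C2 turns into a single bond, with the open valence on C7 in the product.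

What needs settling? How close are C2 and C3 at the transition state? How far has C7-C2 stretched there? How high is the climb, and where does the step finish?

The saddle point shows C2-C3 at 2.32 Å in the transition state, against a C2-C3 distance of 1.53 Å at the product end. The alkene bond has C7-C2 measuring 1.32 Å at the reactant end, then a C7-C2 distance of 1.34 Å in the transition state and a C7-C2 distance of 1.48 Å at the product end.

Now the energies: gas-phase free energy (298 K, 1 atm, Grimme's treatment of low modes) is meant, measured from the minimum on the reactant side. The neural network potential OrbMol v2 produced both geometries and energies. The calculation puts this step at a barrier of 2.4 kcal/mol. It closes with a reaction energy of -32.4 kcal/mol between the path's two minima. A single initial conformer underlies the barrier. The potential was built to copy ωB97M-V in def2-TZVPD.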